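The trifluoromethyl member: `CC(=O)[C@H:8]([CH2:3]C(F)(F)F)[O:6][CH:9]=[O:5]>>CC(=O)/[CH:8]=[CH:3]/C(F)(F)F.[O:6]=[CH:9][OH:5]`

The phenyl member: `CC(=O)[C@H:8]([CH2:3]c1ccccc1)[O:6][CH:9]=[O:5]>>CC(=O)/[CH:8]=[CH:3]/c1ccccc1.[O:6]=[CH:9][OH:5]`

Read from left to right, both reactions drawn here are of one class: each is an ester pyrolysis (syn elimination of an acid from a carboxylic or carbonic ester).

Both reactions have the same reacting core, a formate ester on a carbon next to a ketone. In each reactant C8 carries a hydrogen, an acetyl group, the ester oxygen O6 and the methylene carbon C3, and it is a stereocentre as drawn. O6 is joined to the formyl carbon C9, whose carbonyl oxygen is O5. H3 is one of the hydrogens on C3. The same changes are drawn for both members: H3-O5 forms, while H3-C3 and C8-O6 break. C3-C8 rises to a double bond, O6-C9 rises to a double bond, and C9-O5 drops to a single bond. The reacting atoms H3, C3, C8, O6, C9 and O5 form a ring of six atoms at the transition state. One group differs, and it stands on C3, itself a reacting atom: C3 bears a trifluoromethyl group in the trifluoromethyl member and a phenyl group in the phenyl member. Each reaction gives formic acid, which holds C9, O5, O6 and H3, and an unsaturated methyl ketone, in which the acetyl group on C8 and the varied group on C3 stand trans across the C3-C8 double bond.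

Gaps of 1.0 kcal/mol or less are left uncalled; each structure is optimised at B3LYP-D3(BJ)/def2-SVP, and the harmonic frequencies are computed on it at the same level; either member's barrier starts from the reactant at its lowest located minimum; all barriers here come from one level, B3LYP-D3(BJ)/def2-SVP, in the gas phase; for the free energies every molecule counts as an ideal gas at 1 atm and 298.15 K.

In electronic energy, the trifluoromethyl member has a barrier of 46.8 kcal/mol and the phenyl member one of 45.3 kcal/mol: the phenyl member has the lower barrier, by 1.5 kcal/mol.

The barriers in free energy are 42.5 kcal/mol for the trifluoromethyl member and 41.5 kcal/mol for the phenyl member: 1.0 kcal/mol apart, and so too close to call.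

With the change of the kind of energy the trifluoromethyl member's barrier moves by -4.3 kcal/mol and the phenyl member's by -3.8 kcal/mol; taken as the phenyl member's barrier less the trifluoromethyl member's, the gap is -1.5 kcal/mol in electronic energy and -1.0 kcal/mol in free energy, a move of 0.5 kcal/mol.

Across 195 counted pairs of 216 reactions in this class, barriers move by 4.7 kcal/mol in the median, gaps by 0.5 kcal/mol, each taken without its sign; in eight of ten pairs the gap moves by 1.1 kcal/mol at most; 136 of the pairs have a gap that is called in electronic energy: in free energy the order is kept in 125 of these, turned round in none and too close to call in 11; the count takes in this pair too.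

When a further pair of the class is taken up, take the gap in electronic energy as the estimate of the gap in free energy, usually to within 1.1 kcal/mol; against a gap's 0.5 kcal/mol, a barrier's own median move is 4.7 kcal/mol: twice as much or more; how true the harmonic treatment is lies outside these numbers.

For this pair the gap's move is 0.5 kcal/mol: within the 1.1 kcal/mol that covers eight cases of ten; the phenyl member has the lower barrier in electronic energy; in free energy the two are too close to call.

How often such an estimate holds was counted on some computed cases of the class; for further cases it may hold less often.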